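`C[C:10]([CH3:5])=[CH:1][N-:9][N+:3]#[C:4]c1ccc(Cl)cc1`

The bonds to make and break are H5-C4 and H5-C5, in this reaction: `C[C:10]([CH3:5])=[CH:1][N-:9][N+:3]#[C:4]c1ccc(Cl)cc1>>C[C:10](=[CH2:5])/[CH:1]=[N:9]\[N:3]=[CH:4]\c1ccc(Cl)cc1`. The step drawn here, read from left to right, is a [1,6] shift of hydrogen from a methyl group, cis to the dipole on the far carbon of the vinyl group, to the nitrile carbon of an N-vinyl nitrile imine, giving an azine. This shift is one of two rival steps of this nitrile imine, and this calculation does not show it to beat the other, ring closure to a 4H-pyrazole.

What does the reactant hold? C4 carries a phenyl ring with chlorine para to it, and C4 bears no hydrogen. N3 bears the formal positive charge and N9 the formal negative charge. N9 is bonded to C1, a carbon with one hydrogen that is double-bonded to C10. C10 carries two methyl groups, and C5 is the one that gives up H5.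

Which bonds change? H5 passes from C5 to C4: H5-C5 breaks and H5-C4 forms. C5-C10 rises to a double bond, C10-C1 drops to a single bond, and C1-N9 rises to a double bond. N3-C4 is drawn triple in the reactant and double in the product.

What stands at the end? The product, `[CH2:5]=[C:10](C)/[CH:1]=[N:9]\[N:3]=[CH:4]\c1ccc(Cl)cc1`, is an azine drawn with no formal charge. C4 now carries the former H5 beside its chlorinated phenyl ring. C10 bears the remaining methyl group and the methylene end C5.

As its zero a barrier has the reactant at its lowest located minimum; all barriers rest on electronic energies from B3LYP-D3(BJ)/def2-SVP; no structure was relaxed in a solvent model: each such model acts on the gas-phase geometries as they are. This step's barrier stands at 21.1 kcal/mol in the gas phase and at 21.0 kcal/mol in a conductor-like polarizable continuum model of toluene; that makes a shift of -0.1 kcal/mol. With 99 steps of this class counted, the median shift of the barrier is -0.3 kcal/mol; eight of ten lie between -0.5 kcal/mol and -0.1 kcal/mol; this step belongs to those counted and lies at the upper edge of that span. With a further step of the class in view, the barrier in the conductor-like model of toluene is estimated as the one in the gas phase less 0.3 kcal/mol, plus or minus 0.2 kcal/mol (so far does the span reach from its median); the margin is as wide as the shift scatters in the class and says nothing of a model's accuracy; with 0.2 kcal/mol of margin on 0.3 kcal/mol, eight cases of ten share the sign of the shift, while its size runs from -0.5 kcal/mol to -0.1 kcal/mol: which way is settled, how far is not. Carried out on this step, the rule gives 21.1 kcal/mol less 0.3 kcal/mol, that is 20.8 kcal/mol; in the conductor-like model of toluene the calculation finds 21.0 kcal/mol, a distance of 0.2 kcal/mol, inside the margin; without the 0.3 kcal/mol of the rule the gap is 0.1 kcal/mol, the smaller of the two: here the 0.3 kcal/mol takes the estimate further off.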